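The five-membered ring of `CC[C:5]1=[CH:1][CH:6]=[CH:2]C1` carries an ethyl group on C5, one end of the four-carbon chain C5, C1, C6, C2; the other end, C2, bears only hydrogen. In `[CH2:8]=[C:7](F)C=O` the carbon C7 holds both a fluorine and the aldehyde group, while C8 is a plain methylene end. Two bonds form, C5-C8 and C2-C7. C1-C6 rises to a double bond, and C5-C1, C6-C2 and C8-C7 each drop to a single bond. The product is the bicyclic `CC[C@:5]12[CH:1]=[CH:6][C@H:2](C1)[C@@:7](F)(C=O)[CH2:8]2`, in which C5 and C7 have four non-hydrogen neighbours each. At the transition state the reacting atoms form a ring of six atoms, in the endo shape, with the aldehyde carbonyl group s-cis to the reacting C8-C7 double bond.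

The forecaster reasoned that the aldehyde makes the alkene a willing partner for an alkyl-bearing ring diene. It reasoned that a diene locked in its ring should react with a low intrinsic cost. The two fully substituted centres being made were expected to add to that cost. The forecaster thought that trading two pi bonds for two sigma bonds should release much energy, and that the lost conjugation of the fluorinated enal should take a part of it back.

For the energies, the level is ωB97M-V/def2-TZVP//B3LYP-D3(BJ)/def2-SVP in the gas phase and the energies are given in electronic energy, unless something else is named; a barrier is counted from the separated molecules. On this convention the saddle point lies at a barrier of 12.8 kcal/mol in electronic energy above the separated molecules at ωB97M-V/def2-TZVP//B3LYP-D3(BJ)/def2-SVP in the gas phase. The blind forecast of 15.5 kcal/mol for the barrier in electronic energy above the separated molecules at ωB97M-V/def2-TZVP//B3LYP-D3(BJ)/def2-SVP in the gas phase came out 2.7 kcal/mol too high. The product side shows a -31.9 kcal/mol reaction energy in electronic energy between the separate, relaxed molecules of the two sides at ωB97M-V/def2-TZVP//B3LYP-D3(BJ)/def2-SVP in the gas phase. As for that quantity, the blind forecast of -31.0 kcal/mol for the reaction energy in electronic energy between the separate, relaxed molecules of the two sides at ωB97M-V/def2-TZVP//B3LYP-D3(BJ)/def2-SVP in the gas phase came out 0.9 kcal/mol too high, which counts as a hit.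

The same saddle point can be quoted in other kinds of energy. With vibrations at their lowest level included, the calculation has a barrier of 14.5 kcal/mol in electronic energy with zero-point energy above the separated molecules at ωB97M-V/def2-TZVP//B3LYP-D3(BJ)/def2-SVP in the gas phase. The enthalpy of activation is the enthalpy difference between the saddle point and the starting molecules, that is, electronic energy plus zero-point and thermal terms. Here it amounts to a barrier of 13.8 kcal/mol in enthalpy above the separated molecules at ωB97M-V/def2-TZVP//B3LYP-D3(BJ)/def2-SVP in the gas phase. Next comes a barrier of 27.9 kcal/mol in free energy (harmonic, 1 atm) above the separated molecules at ωB97M-V/def2-TZVP//B3LYP-D3(BJ)/def2-SVP in the gas phase. Treating the low modes differently gives a barrier of 28.2 kcal/mol in free energy (low modes after Grimme, 1 atm) above the separated molecules at ωB97M-V/def2-TZVP//B3LYP-D3(BJ)/def2-SVP in the gas phase. Changing the standard state as well leaves a barrier of 26.3 kcal/mol in free energy (low modes after Grimme, 1 M) above the separated molecules at ωB97M-V/def2-TZVP//B3LYP-D3(BJ)/def2-SVP in the gas phase.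

The level of theory is the next variable: keeping the structures of the saddle point and of the minima on both sides as B3LYP-D3(BJ)/def2-SVP gave them, the barrier in electronic energy above the separated molecules in the gas phase is 6.4 kcal/mol at B3LYP-D3(BJ)/def2-SVP, 7.3 kcal/mol at PBE0-D3(BJ)/def2-TZVP, 12.2 kcal/mol at ωB97X-D/6-311+G(d,p) and 12.8 kcal/mol at ωB97M-V/def2-TZVP. Against the level of the geometry, going from B3LYP-D3(BJ)/def2-SVP to PBE0-D3(BJ)/def2-TZVP//B3LYP-D3(BJ)/def2-SVP, in electronic energy in the gas phase, moves the barrier, counted from the separated molecules, by 0.9 kcal/mol, which counts as about the same. In the other case, going from B3LYP-D3(BJ)/def2-SVP to ωB97X-D/6-311+G(d,p)//B3LYP-D3(BJ)/def2-SVP, in electronic energy in the gas phase, raises the barrier, counted from the separated molecules, by 5.8 kcal/mol. The medium comes at the end: going from the gas phase to the SMD (solvation model based on density) continuum model of toluene at B3LYP-D3(BJ)/def2-SVP, in electronic energy, moves the barrier, counted from the separated molecules, by 0.7 kcal/mol, which counts as about the same. For the second solvent, going from the gas phase to the SMD (solvation model based on density) continuum model of acetonitrile at B3LYP-D3(BJ)/def2-SVP, in electronic energy, moves the barrier, counted from the separated molecules, by 0.1 kcal/mol, which counts as about the same.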